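Which bonds have to be made and broken here? Read the labels in the step as drawn: `CC(=O)c1ccc([C:7]2=[CH:6][CH2:8][N:5]=[N:2][CH2:4]2)cc1>>CC(=O)c1ccc([C:7]([CH:6]=[CH2:8])=[CH2:4])cc1.[N:5]#[N:2]`. You can see that C8-N5 and C4-N2 break, and that no bond forms between atoms that were apart. The step drawn here, read from left to right, is a retro-Diels-Alder loss of dinitrogen from a 3,6-dihydropyridazine to a diene.

Now walk through it with me. What is the reactant? It holds a six-membered ring of four carbons and two nitrogens, and a benzene ring hangs from one of those carbons. Go round the ring by the labels. C7 is double-bonded to C6, C6 is joined to C8, and C8 is joined to N5. N5 is double-bonded to N2, N2 is joined to C4, and C4 is joined to C7.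

What sits on these atoms? C8 and C4 are both methylene carbons, and each is bound to one nitrogen. N5 and N2 carry no substituent at all. C6 bears one hydrogen. C7 bears the one substituent of the ring: a benzene ring with an acetyl group at its para position, opposite C7. So you should keep the two breaking bonds apart in your mind. C4 stands next to the substituted carbon, while C8 stands next to C6, the carbon with the hydrogen.

What happens to the remaining bonds? Take them one at a time. C8-C6 rises to a double bond. C7-C4 rises to a double bond. C6-C7 drops to a single bond. N2-N5, a double bond in the reactant, rises to a triple bond.

And what comes out? Two molecules do: the diene `[CH2:8]=[CH:6][C:7](=[CH2:4])c1ccc(C(C)=O)cc1` and dinitrogen `N#N`. Look at the diene and you find C7 carrying the same substituent as in the reactant, with C4 as a methylene end on one side and C6 and C8 as a vinyl arm on the other. The benzene ring and the acetyl group keep their bonds as drawn on both sides of the arrow.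

Energies are electronic, at B3LYP-D3(BJ)/def2-SVP in the gas phase, counted from the minimum at the reactant end of the path; how far a bond has come means the share made of its change in Wiberg bond order between the path's two ends. The step has a barrier of 9.8 kcal/mol and a reaction energy of -30.1 kcal/mol. The saddle point in numbers: C8-N5 1.89 Å (bond order 0.55) and C4-N2 1.78 Å (bond order 0.62). There the two breaking bonds have come 39% of their way on the mean; in its class, 274 steps computed alike, the median is 38% and eight of ten lie between 35% and 41%: this step lies inside that span. Up to a reaction energy of -31.5 kcal/mol, their median, these steps make up the more downhill half, with saddle points at a median of 38%; the other half at 39%: within a point of each other: in this class the two halves do not part; this step is of the less downhill half. From class to class: of the 87 classes computed alike, the third whose median reaction energies are the most downhill (-107.9 kcal/mol to -31.5 kcal/mol) has its classes' saddle points at a median of 27%, the middle third 39%, the third at the uphill end (-9.5 kcal/mol to +39.7 kcal/mol) 51%; this step's class, at -31.5 kcal/mol, is of the first third; for related steps textbooks know this direction, the more downhill the earlier the saddle point, as the Hammond postulate. Within 3 points of the median of this step's class: there lie eight of ten or more of its steps, and so much a next step of the class has to allow for. For steps of this kind the more reliable ωB97M-V/def2-TZVP puts the reaction energy about 5 kcal/mol lower than B3LYP-D3(BJ)/def2-SVP does, which would make it about -35 kcal/mol for this step. At ωB97M-V/def2-TZVP the median reaction energy for this step's class would be about -36 kcal/mol in place of -31.5 kcal/mol.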